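`C/C=[C:9](N)\[C:2](=[CH:3]\C)[NH2:4]`

Two bonds carry this step: C9-C3 forms and C9-C2 breaks. Read from the labelled reaction `C/C=[C:9](N)\[C:2](=[CH:3]\C)[NH2:4]>>C/C=[C:9](/N)[CH:3](C)[C-:2]=[NH2+:4]`, the carbon C9 of one enamine arm lets go of C2 and takes hold of the neighbouring carbon C3. C9 keeps its own amino group and its own propenyl double bond throughout. In the starting material `C/[CH:3]=[C:2]([NH2:4])/[C:9](N)=C\C`, C2 sits between C9, C3 and the nitrogen N4, and it is drawn with a double bond to C3. In the product `C/C=[C:9](/N)[CH:3](C)[C-:2]=[NH2+:4]`, C3 has become a saturated carbon that bears a hydrogen, a methyl group, C9 and C2. Here C2-C3 drops to a single bond and C2-N4 rises to a double bond. C2 is left with two neighbours and a formal negative charge, and N4 is drawn with a formal positive charge.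

At the saddle point the reacting atoms C9, C2 and C3 form a ring of three atoms. The migrating carbon is thus in contact with the atom it leaves and the atom it joins.

A synthetic chemist who reads such a result wants to know how high the climb is. There is a second thing to ask. How much does that height depend on the level chosen for the energy? Does each of the other levels push the barrier up, pull it down, or leave it where it was?

The saddle point and the minima on both sides were optimised once, and the other levels are energy evaluations on those structures. As for the convention, what follows is electronic energy at B3LYP-D3(BJ)/def2-SVP in the gas phase wherever nothing else is named, with each barrier counted from the minimum at the reactant end of the path.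

The shifts come ahead of the heights, beginning with the same level stripped of its correction term: set against B3LYP-D3(BJ)/def2-SVP, B3LYP/def2-SVP//B3LYP-D3(BJ)/def2-SVP moves the barrier, counted from the minimum at the reactant end of the path, by 0.3 kcal/mol, which counts as about the same, both in electronic energy in the gas phase. Next in line, set against B3LYP-D3(BJ)/def2-SVP, M06-2X/def2-TZVP//B3LYP-D3(BJ)/def2-SVP lowers the barrier, counted from the minimum at the reactant end of the path, by 1.1 kcal/mol, both in electronic energy in the gas phase. For the remaining level, set against B3LYP-D3(BJ)/def2-SVP, ωB97M-V/def2-TZVP//B3LYP-D3(BJ)/def2-SVP moves the barrier, counted from the minimum at the reactant end of the path, by 0.8 kcal/mol, which counts as about the same, both in electronic energy in the gas phase.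

Now the heights themselves, in the same sequence of levels. The calculation gives a 66.0 kcal/mol barrier in electronic energy above the minimum at the reactant end of the path at B3LYP-D3(BJ)/def2-SVP in the gas phase. The next entry is a 66.3 kcal/mol barrier in electronic energy above the minimum at the reactant end of the path at B3LYP/def2-SVP//B3LYP-D3(BJ)/def2-SVP in the gas phase. Then comes a 64.9 kcal/mol barrier in electronic energy above the minimum at the reactant end of the path at M06-2X/def2-TZVP//B3LYP-D3(BJ)/def2-SVP in the gas phase. The calculation closes the series with a 65.2 kcal/mol barrier in electronic energy above the minimum at the reactant end of the path at ωB97M-V/def2-TZVP//B3LYP-D3(BJ)/def2-SVP in the gas phase.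

What does the product cost relative to the starting material? The calculation gives a 34.8 kcal/mol reaction energy in electronic energy between the minima at the two ends of the path at B3LYP-D3(BJ)/def2-SVP in the gas phase. Beside it stands a 34.6 kcal/mol reaction energy in electronic energy between the minima at the two ends of the path at B3LYP/def2-SVP//B3LYP-D3(BJ)/def2-SVP in the gas phase. Then comes a 34.1 kcal/mol reaction energy in electronic energy between the minima at the two ends of the path at M06-2X/def2-TZVP//B3LYP-D3(BJ)/def2-SVP in the gas phase. The series ends with a 31.9 kcal/mol reaction energy in electronic energy between the minima at the two ends of the path at ωB97M-V/def2-TZVP//B3LYP-D3(BJ)/def2-SVP in the gas phase.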